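At the reactant end of the path stand two separate molecules. One is `Br[C:9]#[N+:3][O-:1]`: C9 bears the bromine atom and a triple bond to N3, N3 is joined to O1, N3 carries a formal positive charge and O1 a formal negative charge. The other is `Cc1ccc(/[CH:8]=[CH:2]/C)cc1`: C8 and C2 share a double bond, C8 bears a para-methylphenyl ring, C2 bears a methyl group, and each of the two carries one hydrogen. The step as drawn runs `Br[C:9]#[N+:3][O-:1].Cc1ccc(/[CH:8]=[CH:2]/C)cc1>>Cc1ccc([C@@H:8]2[O:1][N:3]=[C:9](Br)[C@H:2]2C)cc1`.

The step drawn here, read from left to right, is a 1,3-dipolar cycloaddition of a nitrile oxide to an alkene.

Reading the two sides against each other, two bonds form, C9-C2 and O1-C8, so the atoms O1, N3, C9, C2 and C8 close into a five-membered ring. C2-C8 drops to a single bond. C9-N3 is drawn triple on the left and double on the right. In the product the bromine atom is still on C9, the para-methylphenyl ring is still on C8 and the methyl group is still on C2, and neither N3 nor O1 carries a formal charge. C8 and C2 are stereocentres as drawn.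

The drawing leaves two matters open: the place of the transition state on the path, and the order in which the new bonds change. Following the path in numbers takes two conventions. For the energies, unless something else is named, barriers are counted from the complex of the two partners and given in electronic energy, in the gas phase, at B3LYP-D3(BJ)/def2-SVP. For the bonds, by bond order is meant the Wiberg bond order in the IAO basis, by charge the IAO charge.

Where along this path does the transition state lie? The transition state lies at 21% of the stretch of the path in which the bonds change. The atoms to look at are C9 and C2, then O1 and C8. Once 21% of the stretch of the path in which the bonds change lies behind, the electronic energy at B3LYP-D3(BJ)/def2-SVP in the gas phase has come to 11.8 kcal/mol above the complex of the two partners; C9-C2 measures 2.25 Å (bond order 0.26), O1-C8 measures 2.55 Å (0.14). For the height of this saddle point, the calculation assigns a barrier of 11.8 kcal/mol at B3LYP-D3(BJ)/def2-SVP in the gas phase, in electronic energy, above the complex of the two partners. Beside it stands a barrier of 15.5 kcal/mol at ωB97M-V/def2-TZVP//B3LYP-D3(BJ)/def2-SVP in the gas phase, in electronic energy, above the complex of the two partners.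

How is the position of this transition state to be graded? Early or late is judged here by the bond orders: on average the two forming bonds have come 21% of their way at the transition state (early under 40%, late over 60%), which makes it early; the place on the way, in per cent of the stretch, is a second measure.

Turning to the sequence of the new bonds: do C9-C2 and O1-C8 change together or one after the other? Along the path O1-C8 lags behind C9-C2. The stretch gives each bond its own mark: C9-C2 is half changed at 35% of the stretch of the path in which the bonds change, and O1-C8 is half changed at 59% of that stretch. The path has a single stage.

The atoms to read at the next point are again C9, C2, O1 and C8. Once 50% of the stretch of the path in which the bonds change lies behind, the electronic energy at B3LYP-D3(BJ)/def2-SVP in the gas phase has come to 0.2 kcal/mol below the complex of the two partners; C9-C2 measures 1.80 Å (bond order 0.74), O1-C8 measures 2.31 Å (0.39). From the point at 50% of that stretch the energy has 41.2 kcal/mol yet to fall to the minimum at the product end of the path. The whole step has a reaction energy of -41.4 kcal/mol at B3LYP-D3(BJ)/def2-SVP in the gas phase, in electronic energy, between the minima at the two ends of the path. B3LYP-D3(BJ)/def2-SVP puts this step's reaction energy too high: on the same geometries ωB97M-V/def2-TZVP gives -51.7 kcal/mol.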